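Notes to self on the allyl shift in `C=CCOc1ccccc1C`. The forecaster could see the two drawn structures, the list of bonds that change, the boat shape of the six reacting atoms, and the method; it saw nothing that came from the calculation itself. The full reaction is `C[c:1]1[c:9]([O:3][CH2:6][CH:2]=[CH2:13])[cH:4][cH:10][cH:8][cH:5]1>>C[C@:1]1([CH2:13][CH:2]=[CH2:6])[C:9](=[O:3])[CH:4]=[CH:10][CH:8]=[CH:5]1`.

What the drawing says. The allyl chain hangs on the ether oxygen O3 through C6. The ring carbon C1 next to C9 carries the methyl group. O3-C6 breaks and C1-C13 forms, so the chain moves from oxygen to carbon with its ends swapped. The reacting ring has six atoms: C1, C9, O3, C6, C2 and C13. In the product `[CH2:6]=[CH:2][CH2:13][C@:1]1(C)[CH:5]=[CH:8][CH:10]=[CH:4][C:9]1=[O:3]`, C1 has four carbon neighbours, C9-O3 rises to a double bond, and C6-C2 rises to a double bond while C2-C13 drops to a single bond.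

Now the forecast. The forecaster reasoned that two things should push the barrier up. It thought that the allyl end would have to attack a carbon that already holds a methyl group. It also expected the boat arrangement to cost extra energy against a chair. For the geometry, the forecaster expected bond breaking to run a bit ahead of bond making. The oxygen-carbon distance should therefore be stretched, and the new carbon-carbon contact was expected to be still long. The forecaster judged that the six-membered carbon ring would be only partly disturbed at that point, and it concluded that the transition state should be central.

Then the calculation, geometry to begin with. The saddle point has C1-C13 at 2.34 Å and O3-C6 at 2.29 Å at the transition state. For reference, the path starts with O3-C6 measuring 1.43 Å at the reactant end of the path and finishes with C1-C13 measuring 1.58 Å at the product end of the path. A convention before going on: by bond order is meant the Wiberg bond order in the IAO basis, by charge the IAO charge, at B3LYP-D3(BJ)/def2-SVP. On that footing the calculation gives O3-C6 with a bond order of 0.22 at the transition state and C1-C13 with a bond order of 0.31. As for progress, O3-C6 stands at 77% of its change in bond order, and C1-C13 stands at 33% of its change in bond order. On the sequence, along the path C1-C13 lags behind O3-C6, and the path runs in one stage.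

For the energies: energies are given in electronic energy at ωB97X-D/def2-TZVP//B3LYP-D3(BJ)/def2-SVP in the gas phase, unless something else is named, and a barrier is counted from the reactant at its lowest located minimum. The transition state computed for this step is a boat; the chair lies lower in energy. The calculation gives a barrier of 45.4 kcal/mol in electronic energy above the reactant at its lowest located minimum at ωB97X-D/def2-TZVP//B3LYP-D3(BJ)/def2-SVP in the gas phase. The step as a whole comes with a reaction energy of 10.3 kcal/mol in electronic energy between the separate, relaxed molecules of the two sides at ωB97X-D/def2-TZVP//B3LYP-D3(BJ)/def2-SVP in the gas phase.

Verdicts, item by item. On the new carbon-carbon contact, the blind forecast of 2.25 Å for C1-C13 at the transition state came out 0.09 Å too short, which counts as a hit. On the bond to oxygen, the forecast of 1.97 Å for O3-C6 came out 0.32 Å too short. On the character of the saddle point, the blind forecast that the transition state would be central holds: this is a central transition state. On the energy, the blind forecast of 39.0 kcal/mol for the barrier in electronic energy above the reactant at its lowest located minimum at ωB97X-D/def2-TZVP//B3LYP-D3(BJ)/def2-SVP in the gas phase came out 6.4 kcal/mol too low.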